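How high is the barrier for this gold step? Let us put the drawing on the board before we try to answer.

`[Au+:3]<-1(<-[P:2](c2ccccc2)(c2ccccc2)c2ccccc2)<-[C:4](#[C:5]1C)c1ccc(cc1[NH2:1])/C=C1\CCC/C(=C\c2cccc(c2)N)C1=O>>[Au:3]([C:4]1c2ccc(cc2[NH2+:1][C:5]=1C)/C=C1/C(=O)/C(=C/c2cc(N)ccc2)CCC1)<-[P:2](c1ccccc1)(c1ccccc1)c1ccccc1`

The step is the attack of an ortho heteroatom on an aryl alkyne bound to gold. In the start structure we see a benzene ring with the alkyne carbon C4 on one ring carbon and the amino nitrogen N1 on its neighbour. C5 carries a methyl group. Para to C4, a vinyl link runs to a six-membered ketone ring, and a second vinyl link on the far side of the carbonyl leads to a benzene ring with its own amino group. Both geometries and energies were produced by a neural network potential named OrbMol v2. At the start Au3 bears triphenylphosphine, and the same gold atom holds C4 and C5 side-on. In the drawing C5-N1 forms, and Au3-C5 breaks. In the end structure we find a five-membered ring of N1, C5, C4 and two benzene carbons, with gold on C4 and both hydrogens still on N1. The ketone ring and its arms look the same in both drawings.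

We have questions for the board. How far apart are N1 and C5 at the transition state, and how far has gold moved from C5 by then? Does gold settle onto C4? What happens to the C4-C5 link and to the phosphine side of gold?

We take the new link and the old one first. C5-N1 is 2.33 Å at the transition state and 1.52 Å after the step. Au3-C5 is 2.30 Å before the step, 2.70 Å at the saddle point and 3.05 Å after the step. Now we follow gold onto C4. Au3-C4 is 2.29 Å before the step, 2.11 Å in the transition structure and 2.07 Å after the step. The angle Au3-C4-C5 reads 104° at the transition state, against 75° before the step and 126° after the step. Next comes the link between the carbons. C4-C5 passes from 1.23 Å through 1.26 Å at the transition state to 1.33 Å. We finish the geometry at phosphorus. The angle P2-Au3-C4 moves from 177° in the transition structure to 180° after the step. Before the step Au3-P2 is 2.29 Å, at the saddle point 2.30 Å, after the step 2.32 Å.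

Is the step downhill, and what does the return cost? We turn to the energies. The complex is a cation with one charge, treated without a counterion. OrbMol v2 was fitted to ωB97M-V/def2-TZVPD; a small network trained at this level on like steps corrected the electronic energies. Zero-point energy is left out of the electronic energies. Values are gas-phase electronic energy, measured from the starting minimum. We write a 17.7 kcal/mol barrier on the board. The barrier rests on a single initial conformer. The second minimum sits 3.2 kcal/mol below the first, and beside that entry we add a return barrier of 20.9 kcal/mol. Just this one step of the cycle was calculated.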